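`Cl[C:9]1=[CH:6]C[CH:1]=[CH:8]1.FC(F)(F)[CH:4]=[O:5]`

Let us draw the ring in which the bonds change: C1, C8, C9 and C6 from `Cl[C:9]1=[CH:6]C[CH:1]=[CH:8]1`, then O5 and C4 from `FC(F)(F)[CH:4]=[O:5]`. At the saddle point these reacting atoms form a ring of six, and the approach is endo. Two bonds form. C1-C4 is a new bond between the unsubstituted end of the diene and the aldehyde carbon, which bears the trifluoromethyl group. C6-O5 is a new bond between the carbonyl oxygen and the ring carbon next to C9, the carbon that bears chlorine. Within the diene, C1-C8 drops to a single bond, C9-C6 drops to a single bond, and C8-C9 rises to a double bond. In the aldehyde, C4-O5 drops to a single bond. What comes out is the bicyclic ether `FC(F)(F)[C@@H]1O[C@H]2C[C@@H]1C=C2Cl`, with chlorine on the remaining alkene.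

So much we read from the drawing. How high is the barrier, and how does its value depend on the level we ask? We need a convention before any energy goes on the board: barriers are counted from the separated molecules; unless something else is named they are given in electronic energy, in the gas phase, at B3LYP-D3(BJ)/def2-SVP. All geometries, saddle point and minima alike, come from that one level, and every other level is a single point on them. For the geometry's own level we write down a barrier in electronic energy above the separated molecules at B3LYP-D3(BJ)/def2-SVP in the gas phase that comes to 8.1 kcal/mol. Beside it goes a reaction energy in electronic energy between the separate, relaxed molecules of the two sides at B3LYP-D3(BJ)/def2-SVP in the gas phase that comes to -18.5 kcal/mol.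

Now we keep the same functional name with its dispersion term and exchange the basis set. With the Pople basis the calculation yields a barrier in electronic energy above the separated molecules at B3LYP-D3(BJ)/6-31G(d)//B3LYP-D3(BJ)/def2-SVP in the gas phase that comes to 7.2 kcal/mol. As for the shift, in electronic energy in the gas phase, the change from B3LYP-D3(BJ)/def2-SVP to B3LYP-D3(BJ)/6-31G(d)//B3LYP-D3(BJ)/def2-SVP moves the barrier, counted from the separated molecules, by 0.9 kcal/mol, which counts as about the same. With the triple-zeta basis we obtain a barrier in electronic energy above the separated molecules at B3LYP-D3(BJ)/def2-TZVP//B3LYP-D3(BJ)/def2-SVP in the gas phase that comes to 12.7 kcal/mol, and in electronic energy in the gas phase, the change from B3LYP-D3(BJ)/def2-SVP to B3LYP-D3(BJ)/def2-TZVP//B3LYP-D3(BJ)/def2-SVP raises the barrier, counted from the separated molecules, by 4.6 kcal/mol. The reaction energy there is a reaction energy in electronic energy between the separate, relaxed molecules of the two sides at B3LYP-D3(BJ)/def2-TZVP//B3LYP-D3(BJ)/def2-SVP in the gas phase that comes to -11.0 kcal/mol.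

What does the level without the dispersion term say? It returns a barrier in electronic energy above the separated molecules at B3LYP/6-31G(d)//B3LYP-D3(BJ)/def2-SVP in the gas phase that comes to 14.4 kcal/mol. Here in electronic energy in the gas phase, the change from B3LYP-D3(BJ)/def2-SVP to B3LYP/6-31G(d)//B3LYP-D3(BJ)/def2-SVP raises the barrier, counted from the separated molecules, by 6.3 kcal/mol.

Two further names remain on the board. For one of them, in electronic energy in the gas phase, the change from B3LYP-D3(BJ)/def2-SVP to M06-2X/6-31G(d)//B3LYP-D3(BJ)/def2-SVP moves the barrier, counted from the separated molecules, by 0.9 kcal/mol, which counts as about the same. For the other, in electronic energy in the gas phase, the change from B3LYP-D3(BJ)/def2-SVP to ωB97X-D/6-311+G(d,p)//B3LYP-D3(BJ)/def2-SVP raises the barrier, counted from the separated molecules, by 4.9 kcal/mol. Outside that comparison, ωB97M-V/def2-TZVP, which benchmarks usually find more accurate, gives this step a barrier of 12.4 kcal/mol and a reaction energy of -19.7 kcal/mol on the same geometries.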